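What could the forecaster see? It saw the structures, the bonds that change, the level, the medium and the question asked. It saw no number from the calculation. I start from the same place and write the reaction down: `c1c2c(C)noc2ccc1Nc1n[nH]c2c1[n:4]cc(F)c2.[CH3:1][Cl:2]>>c1(ccc2onc(c2c1)C)Nc1n[nH]c2c1[n+:4](cc(F)c2)[CH3:1].[Cl-:2]`

I read the left side. N4 is a neutral ring nitrogen in the six-membered ring that carries the fluorine. That ring is fused to a five-membered ring with two adjacent nitrogens. An amine nitrogen joins this ring system to a second fused ring system. In the chloromethane, C1 carries Cl2. I read the right side. N4 now carries the methyl group and a formal positive charge, and chloride stands as an anion. N4-C1 forms. C1-Cl2 breaks.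

What happens here is a substitution of halide by a pyridine-type ring nitrogen.

Now the forecaster's reasoning. It pictured N4 attacking C1 from the back side. It reasoned that two neutral molecules become an ion pair. It reasoned that the developing charges would raise the barrier. It thought the fluorine and the fused pyrazole ring would lower the nucleophilicity of N4. It thought the anilino-type nitrogen and the large ring system would spread the growing positive charge. It reasoned that bringing two molecules together would add a free-energy cost to the electronic barrier.

The forecaster pictured a late transition state. It expected C1-Cl2 to be stretched beyond its normal length. It expected N4-C1 to be fairly short.

I turn to the calculation.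

Behind structures and energies stands OrbMol v2, which is a neural network potential.

Numbers mean gas-phase free energy (low modes after Grimme, 298 K, 1 atm), measured from the separate molecules, unless said otherwise.

How high is the climb? The calculation yields a 47.0 kcal/mol barrier. The blind guess of 33.0 kcal/mol for the barrier lies 14.0 kcal/mol under the calculated value. The path started from a single starting conformer.

Next I go to the geometry. GFN2-xTB provided the Wiberg bond orders and the charges.

I begin with the forming bond, N4-C1. The product shows N4-C1 of length 1.48 Å at the path's end. The saddle point shows an N4-C1 bond order of 0.41 at the saddle and an N4-C1 distance of 1.91 Å in the transition structure. The guess of 1.97 Å for N4-C1 is 0.06 Å longer than the calculated value.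

That settles one bond, and I move to the breaking one, C1-Cl2. The reactant shows C1-Cl2 measuring 1.79 Å at the path's start. At the transition state I find a C1-Cl2 bond order of 0.51 at the transition state and a C1-Cl2 distance of 2.32 Å at the transition state. The forecast of 2.40 Å for C1-Cl2 is 0.08 Å longer than the calculated value. The potential approximates ωB97M-V with def2-TZVPD.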